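The first reactant, `C=CC[N+:7](=[CH2:4])[O-:2]`, carries an allyl group on N7. N7 bears a formal positive charge and is drawn with a double bond to the methylene carbon C4 and a single bond to O2, which bears the formal negative charge. The second reactant, `CO[C:1](C)=[CH2:5]`, has a double bond between C1 and the methylene carbon C5. C1 holds a methyl group and a methoxy group; C5 holds only hydrogen atoms.

The product is `C=CC[N:7]1[CH2:4][CH2:5][C@@:1](C)(OC)[O:2]1`. In it N7, C4, C5, C1 and O2 make up a saturated ring of five atoms as drawn, and C1 has become a stereocentre that still carries its methyl and methoxy groups. Two bonds form, C4-C5 and O2-C1. In the drawn structures C4-N7 drops to a single bond, and C5-C1 drops to a single bond as well. The allyl group on N7 takes no part in the change.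

At the saddle point the reacting atoms form a ring of five atoms, and the arrangement is exo. Endo and exo go by the alkene's methyl group here, and not by its ether group. What remains open? Where on the path does the transition state lie, how high is it, and does the path run through any intermediate?

Two conventions come in here. For everything that concerns bonding, bond orders are Wiberg bond orders in the IAO basis. For the energies, barriers are counted from the complex of the two partners; unless something else is named they are given in electronic energy, in the gas phase, at B3LYP-D3(BJ)/def2-SVP.

The place to start is the reactant end, with the distances between the two methylene carbons and between O2 and the substituted carbon C1. There, 3% into the stretch of the path in which the bonds change, the electronic energy at B3LYP-D3(BJ)/def2-SVP in the gas phase stands at 5.5 kcal/mol above the complex of the two partners; C4-C5 is 2.71 Å long (bond order 0.06), O2-C1 is 2.64 Å long (0.05).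

Does anything interrupt the way from here to the ring? According to the calculation, the path runs in one stage.

Where does the top of the profile stand? On this path the transition state comes at 40% of the stretch of the path in which the bonds change. In terms of the bonds, judged by how far the bond changes have come, the transition state is early.

How high is that top? The computed profile has a barrier of 13.2 kcal/mol in electronic energy above the complex of the two partners at B3LYP-D3(BJ)/def2-SVP in the gas phase. A single-point energy on the same geometries yields a barrier of 16.1 kcal/mol in electronic energy above the complex of the two partners at ωB97M-V/def2-TZVP//B3LYP-D3(BJ)/def2-SVP in the gas phase.

How do the two new bonds progress along the stretch? For the carbon-carbon bond, C4-C5 is half changed at 46% of the stretch of the path in which the bonds change. For the carbon-oxygen bond, O2-C1 is half changed at 62% of that stretch.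

What is left to look at lies beyond the saddle point, on the product side: the same two distances, their bond orders, and the energy relative to the starting complex. At that stage, 73% into the stretch of the path in which the bonds change, the electronic energy at B3LYP-D3(BJ)/def2-SVP in the gas phase stands at 4.1 kcal/mol below the complex of the two partners; C4-C5 is 1.67 Å long (bond order 0.89), O2-C1 is 1.96 Å long (0.57).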